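I start with the groups on the reacting atoms: `C[C:5](=[O:3])/[CH:1]=[CH:4]/C(F)(F)F.C[C:2](c1ccco1)=[CH2:6]>>C[C:5]1=[CH:1][C@@H:4](C(F)(F)F)[CH2:6][C@:2](C)(c2ccco2)[O:3]1`. In the first molecule, C4 carries a trifluoromethyl group and its neighbour C1 carries one hydrogen. C5 carries a methyl group and the oxygen O3. In the second molecule, C2 carries a methyl group and a furan ring. C6 is a methylene end.

Now I pair the ends. C4 meets C6 and O3 meets C2, so two bonds form: C4-C6 and O3-C2. C5-O3 drops to a single bond. C4-C1 drops to a single bond. C6-C2 drops to a single bond. C1-C5 rises to a double bond. The product holds a ring of six atoms: O3, C2, C6, C4, C1 and C5. I am settled on that.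

The step drawn here, read from left to right, is a hetero-Diels-Alder reaction of a heterodiene with an alkene.

Where was the geometry found? The saddle point and the minima on both sides were optimised at B3LYP-D3(BJ)/def2-SVP in gas phase. Every other level I take is a single point on those structures. At the saddle point the reacting atoms form a ring of six atoms, and the shape is endo, with methyl as the reference group.

Three questions are open. How high is the barrier? How far does that number differ from level to level? What is the reaction energy at each level?

What follows is electronic energy at B3LYP-D3(BJ)/def2-SVP in the gas phase, with each barrier counted from the separated molecules, wherever nothing else is named. I begin at the geometry's own level, where the step has a 10.3 kcal/mol barrier in electronic energy above the separated molecules at B3LYP-D3(BJ)/def2-SVP in the gas phase. From one side to the other, the calculation has a reaction energy of -32.5 kcal/mol in electronic energy between the separate, relaxed molecules of the two sides at B3LYP-D3(BJ)/def2-SVP in the gas phase. These two are my reference.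

I start the other levels with B3LYP/6-31G(d), which has another basis set. The step here has a 19.4 kcal/mol barrier in electronic energy above the separated molecules at B3LYP/6-31G(d)//B3LYP-D3(BJ)/def2-SVP in the gas phase. Going from B3LYP-D3(BJ)/def2-SVP to B3LYP/6-31G(d)//B3LYP-D3(BJ)/def2-SVP, in electronic energy in the gas phase, raises the barrier, counted from the separated molecules, by 9.1 kcal/mol. And from one side to the other? The step comes out at a reaction energy of -21.7 kcal/mol in electronic energy between the separate, relaxed molecules of the two sides at B3LYP/6-31G(d)//B3LYP-D3(BJ)/def2-SVP in the gas phase.

Now another functional and another basis set: PBE0-D3(BJ)/def2-TZVP. Here the step has a 12.7 kcal/mol barrier in electronic energy above the separated molecules at PBE0-D3(BJ)/def2-TZVP//B3LYP-D3(BJ)/def2-SVP in the gas phase. Going from B3LYP-D3(BJ)/def2-SVP to PBE0-D3(BJ)/def2-TZVP//B3LYP-D3(BJ)/def2-SVP, in electronic energy in the gas phase, raises the barrier, counted from the separated molecules, by 2.4 kcal/mol. For the two sides, I note a reaction energy of -34.6 kcal/mol in electronic energy between the separate, relaxed molecules of the two sides at PBE0-D3(BJ)/def2-TZVP//B3LYP-D3(BJ)/def2-SVP in the gas phase.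

The last level keeps the basis set of the geometry's own level and changes the functional, and I write down a 15.4 kcal/mol barrier in electronic energy above the separated molecules at ωB97X-D/def2-SVP//B3LYP-D3(BJ)/def2-SVP in the gas phase. Going from B3LYP-D3(BJ)/def2-SVP to ωB97X-D/def2-SVP//B3LYP-D3(BJ)/def2-SVP, in electronic energy in the gas phase, raises the barrier, counted from the separated molecules, by 5.1 kcal/mol. One number remains for this step, a reaction energy of -39.1 kcal/mol in electronic energy between the separate, relaxed molecules of the two sides at ωB97X-D/def2-SVP//B3LYP-D3(BJ)/def2-SVP in the gas phase.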